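The question: along what path does `COB(OC)[C@@H]1[C@@H](C)[C@H:3]2[C:8](=O)[O:7][C@@H:9]1[CH:6]=[CH:2]2>>O=[C:8]=[O:7].COB(OC)[C@@H]1[C@@H](C)[CH:3]=[CH:2][CH:6]=[CH:9]1` run, how high is its barrier, and in what sequence do the two breaking bonds go?

The answer starts from the drawn reactant. C3 carries the carbonyl carbon C8, and C9 carries the oxygen O7. C8 and O7 are bonded to each other, so they form a bridge between C3 and C9. The carbon next to C9 bears the dimethoxyboryl group, and the carbon next to C3 bears the methyl group. On the other side of the bridgeheads, C2 and C6 link C3 with C9 through a double bond. The carbon ring as drawn has six members. Two bonds break, C3-C8 and C9-O7, and C8 and O7 leave as carbon dioxide. In the drawn diene, C3-C2 rises to a double bond, C6-C9 rises to a double bond, and C2-C6 drops to a single bond; in the carbon dioxide, C8-O7 rises to a double bond. As drawn, from left to right, this step is a retro-Diels-Alder loss of carbon dioxide from the bicyclic adduct of a 2-pyrone and an alkene.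

The forecaster reasoned that C3-C8 and C9-O7 would break in one concerted event through a single transition state. A route through a diradical or a zwitterion would cost far more. The forecaster thought that the two bonds would still differ. It reasoned that the ester carbon-oxygen bond would be the weaker partner, so C9-O7 should stretch ahead of C3-C8. It expected C3-C8 to lag and to cleave as the diene developed. The forecaster pictured a reaction that would release energy through formation of carbon dioxide, and it concluded that the transition state should lie near the middle. The forecaster also guessed a value for the barrier.

What follows is electronic energy at B3LYP-D3(BJ)/def2-SVP in the gas phase wherever nothing else is named, with each barrier counted from the minimum at the reactant end of the path. By bond order is meant the Wiberg bond order in the IAO basis, by charge the IAO charge.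

Take C9-O7 and C3-C8 on the climb: 25% into the stretch of the path in which the bonds change, the electronic energy at B3LYP-D3(BJ)/def2-SVP in the gas phase stands at 21.8 kcal/mol above the minimum at the reactant end of the path; C3-C8 is 1.57 Å long (bond order 0.87), C9-O7 is 1.93 Å long (0.60).

Where does the transition state lie? The transition state lies at 52% of the stretch of the path in which the bonds change. The blind forecast that the transition state would be central holds: judged by how far the bond changes have come, the transition state is central.

The climb comes out as a barrier of 30.1 kcal/mol in electronic energy above the minimum at the reactant end of the path at B3LYP-D3(BJ)/def2-SVP in the gas phase. Beside it stands a barrier of 37.4 kcal/mol in electronic energy above the minimum at the reactant end of the path at ωB97M-V/def2-TZVP//B3LYP-D3(BJ)/def2-SVP in the gas phase. On the height, the blind forecast of 30.0 kcal/mol for the barrier in electronic energy above the minimum at the reactant end of the path at B3LYP-D3(BJ)/def2-SVP in the gas phase was 0.1 kcal/mol too low, which counts as a hit.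

Do the two breaking bonds change together or one after the other? The blind forecast that C9-O7 would change before C3-C8 along the path holds: along the path C3-C8 lags behind C9-O7. C9-O7 reaches half of its change at 37% of the stretch of the path in which the bonds change, and C3-C8 reaches half of its change at 62% of that stretch. For the profile as a whole, the blind forecast that the path would run in one stage holds: the path runs in one stage.

Back to C3-C8 and C9-O7: 99% into the stretch of the path in which the bonds change, the electronic energy at B3LYP-D3(BJ)/def2-SVP in the gas phase stands at 10.2 kcal/mol above the minimum at the reactant end of the path; C3-C8 is 2.38 Å long (bond order 0.09), C9-O7 is 2.55 Å long (0.02).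

The point at 99% of that stretch is not the path's end: its energy stands 17.1 kcal/mol above the minimum at the product end of the path. The calculation gives a reaction energy of -6.9 kcal/mol in electronic energy between the minima at the two ends of the path at B3LYP-D3(BJ)/def2-SVP in the gas phase.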